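Start with what the drawing can vouch for. In `C[N:5]=[C:8]=NC1CCC1` the carbon C8 sits between two nitrogens: N5 carries a methyl group and the other nitrogen carries a cyclobutyl group. In `[O:3]=[CH:6][OH:7]` the carbon C6 carries one hydrogen, the carbonyl oxygen O3 and the hydroxyl oxygen O7, which holds H7. The whole change as drawn is `C[N:5]=[C:8]=NC1CCC1.[O:3]=[CH:6][OH:7]>>C[NH:5]/[C:8](=N/C1CCC1)[O:3][CH:6]=[O:7]`. Here N5-H7 and C8-O3 form, and O7-H7 breaks. C6-O7 rises to a double bond, while O3-C6 and N5-C8 each drop to a single bond. As drawn, from left to right, this step is an addition of a carboxylic acid to a carbodiimide over a ring of six, giving the O-acylisourea.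

What has to be known before anyone quotes a barrier for this step? How high does the saddle point lie, and in which kind of energy? Does each kind give the same answer? Here the level is ωB97M-V/def2-TZVP//B3LYP-D3(BJ)/def2-SVP in the gas phase, energies are told in electronic energy and a barrier is measured from the separated molecules, save where something else is named. The step has a barrier that comes to 5.0 kcal/mol above the separated molecules, in electronic energy at ωB97M-V/def2-TZVP//B3LYP-D3(BJ)/def2-SVP in the gas phase.

What happens once the vibrations are counted? With zero-point energy included, the step has a barrier that comes to 5.0 kcal/mol above the separated molecules, in electronic energy with zero-point energy at ωB97M-V/def2-TZVP//B3LYP-D3(BJ)/def2-SVP in the gas phase. The barrier, counted from the separated molecules, moves by 0.0 kcal/mol when electronic energy with zero-point energy takes the place of electronic energy at B3LYP-D3(BJ)/def2-SVP in the gas phase: the two values count as about the same.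

Does the thermal correction to enthalpy change the picture? The step now has a barrier that comes to 4.4 kcal/mol above the separated molecules, in enthalpy at ωB97M-V/def2-TZVP//B3LYP-D3(BJ)/def2-SVP in the gas phase. The barrier, counted from the separated molecules, moves by 0.6 kcal/mol when enthalpy takes the place of electronic energy at B3LYP-D3(BJ)/def2-SVP in the gas phase: the two values count as about the same.

And free energy? The harmonic treatment brings a barrier that comes to 16.9 kcal/mol above the separated molecules, in free energy (harmonic, 1 atm) at ωB97M-V/def2-TZVP//B3LYP-D3(BJ)/def2-SVP in the gas phase. The barrier, counted from the separated molecules, rises by 11.9 kcal/mol when free energy (harmonic, 1 atm) takes the place of electronic energy at B3LYP-D3(BJ)/def2-SVP in the gas phase.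

That treatment still has to be questioned for its soft vibrations. The treatment of low modes after Grimme gives each vibration an entropy between that of a harmonic oscillator and that of a free rotor, nearer the rotor the softer the vibration, while zero-point energy and enthalpy stay harmonic. Applied here, it brings a barrier that comes to 17.5 kcal/mol above the separated molecules, in free energy (low modes after Grimme, 1 atm) at ωB97M-V/def2-TZVP//B3LYP-D3(BJ)/def2-SVP in the gas phase. The barrier, counted from the separated molecules, rises by 12.5 kcal/mol when free energy (low modes after Grimme, 1 atm) takes the place of electronic energy at B3LYP-D3(BJ)/def2-SVP in the gas phase.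

Which standard state is meant? On the molar scale the harmonic treatment brings a barrier that comes to 15.0 kcal/mol above the separated molecules, in free energy (harmonic, 1 M) at ωB97M-V/def2-TZVP//B3LYP-D3(BJ)/def2-SVP in the gas phase. The treatment after Grimme, on that same scale, brings a barrier that comes to 15.6 kcal/mol above the separated molecules, in free energy (low modes after Grimme, 1 M) at ωB97M-V/def2-TZVP//B3LYP-D3(BJ)/def2-SVP in the gas phase.

Where does the step lead? The step has a reaction energy of -3.7 kcal/mol between the minima at the two ends of the path, in electronic energy at ωB97M-V/def2-TZVP//B3LYP-D3(BJ)/def2-SVP in the gas phase. It also has a reaction energy of -2.2 kcal/mol between the minima at the two ends of the path, in electronic energy at B3LYP-D3(BJ)/def2-SVP in the gas phase.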